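The bonds to make and break sit in this drawing: `C/[C:5](N)=[N:1]/N[C:9](=O)[OH:6]>>C[C@:5](N)([N:1]1N[C:9]1=O)[OH:6]`.

The class of this step gathers steps that start from one molecule, drawn from a public data set and recomputed alike, in each of which, as here, a carbon-nitrogen bond forms, a carbon-oxygen bond forms, a carbon-oxygen bond breaks and a carbon-nitrogen double bond becomes a single bond. The class takes in which changing bonds share an atom and leaves out all else in a structure; in size the members go up to 9 non-hydrogen atoms.

C9-N1 and C5-O6 are the two bonds to make, C9-O6 is the one to break, and C5-N1 drops to a single bond. The reactant is one open molecule with two linked nitrogens between two carbons. C5 carries a methyl group and an amino group and is double-bonded to N1. N1 is single-bonded to a second nitrogen, which bears a hydrogen and is joined to C9. C9 is the carbon of a carboxylic acid group: it holds a carbonyl oxygen and the hydroxyl oxygen O6. At the saddle point C5, N1, C9 and O6 form a ring of four atoms. The product is an isomer of the reactant, and what is new in it is a ring of three atoms: N1, the second nitrogen and C9, with the carbonyl oxygen on C9. C5 now bears the methyl group, the amino group, N1 and O6, which is a hydroxyl oxygen here, four different groups, and the drawing gives it a set handedness.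

Counted from the minimum at the reactant end of the path: electronic energies, gas phase, geometries from B3LYP-D3(BJ)/def2-SVP throughout. This step's barrier is 86.5 kcal/mol at B3LYP/def2-SVP and 84.8 kcal/mol at B3LYP-D3(BJ)/def2-SVP: it moves by -1.7 kcal/mol. Its class, 74 steps computed alike, has a median of -0.4 kcal/mol for that change, with eight of ten from -1.6 kcal/mol to +0.2 kcal/mol: this step lies under the lower end of that span. In the median the class hardly moves, by -0.4 kcal/mol: what matters is the allowance; take the barrier at B3LYP/def2-SVP of a next step computed alike and add the median of its class; the barrier at B3LYP-D3(BJ)/def2-SVP should lie within 1.2 kcal/mol of that: the sum lay that near in eight of ten or more of the steps counted. If nothing is added, this step's barrier at B3LYP/def2-SVP is 1.7 kcal/mol off the one at B3LYP-D3(BJ)/def2-SVP; adding the median gives 86.1 kcal/mol and leaves 1.3 kcal/mol: outside the allowance. This step is itself among the 74 steps counted.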